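The forecaster's first thought on seeing `c1coc([C:1](=[CH2:5])/[CH:7]=[CH:3]\[CH3:8])n1` and `c1coc(/[C:1]([CH3:5])=[CH:7]/[CH:3]=[CH2:8])n1` was that a hydrogen would cross from one end of a diene to the other. What the drawings give me to start with: C5 is the methylene end on C1, and C1 also carries the oxazole ring. C1 is joined to C7, C7 to C3, and C3 bears the methyl carbon C8 with H8 on it. Going to the product, H8-C8 breaks and H8-C5 forms. C1-C5 drops to a single bond and C7-C1 rises to a double bond. C3-C7 drops to a single bond and C8-C3 rises to a double bond.

Now the reasoning from structures alone. The forecaster pictured H8 shared between C8 and C5 while the double bonds shift in one cyclic movement. It reasoned that the climb should be costly because a strong bond from carbon to hydrogen would have to be partly given up while the diene is bent out of its resting shape. The forecaster thought the oxazole ring on C1 could steady the delocalised electrons at the top of the climb, and that this should take something off the barrier of the unsubstituted diene. The forecaster judged the product to be the better-placed isomer, since its internal alkene would be conjugated with both the vinyl end and the heteroaryl ring. From a step that should release energy, it expected an early transition state. On that reasoning the forming H8-C5 contact should still be longer than the breaking H8-C8 bond at the top.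

Geometry comes first in the check. H8 starts from an H8-C8 distance of 1.10 Å at the reactant end of the path. At the top of the path the optimised structure has an H8-C5 distance of 1.43 Å at the transition state. For this new bond, the forecast of 1.50 Å for H8-C5 was 0.07 Å too long, which counts as a hit. The other side of the transfer shows an H8-C8 distance of 1.42 Å. The forecast of 1.38 Å for H8-C8 was 0.04 Å too short, which counts as a hit.

Then the energy, and a convention note for my later self: the level is B3LYP-D3(BJ)/def2-TZVP//B3LYP-D3(BJ)/def2-SVP in the gas phase and the energies are given in electronic energy, unless something else is named; a barrier is counted from the minimum at the reactant end of the path. The calculation finds a 32.1 kcal/mol barrier in electronic energy above the minimum at the reactant end of the path at B3LYP-D3(BJ)/def2-TZVP//B3LYP-D3(BJ)/def2-SVP in the gas phase. Set against that number, the blind forecast of 33.0 kcal/mol for the barrier in electronic energy above the minimum at the reactant end of the path at B3LYP-D3(BJ)/def2-TZVP//B3LYP-D3(BJ)/def2-SVP in the gas phase was 0.9 kcal/mol too high, which counts as a hit. The two ends of the path are separated by a reaction energy in electronic energy between the minima at the two ends of the path at B3LYP-D3(BJ)/def2-TZVP//B3LYP-D3(BJ)/def2-SVP in the gas phase that comes to -2.9 kcal/mol.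

How far along is the transfer at the saddle point? A second convention note: bond orders are Wiberg bond orders in the IAO basis and charges are IAO charges, at B3LYP-D3(BJ)/def2-SVP. By these bond orders, H8-C5 has covered 48% of the way to its product bond order at the transition state, and H8-C8 has covered 51% of the way to its product bond order. The carbon skeleton has a C3-C7 bond order of 1.50, flanked by a C8-C3 bond order of 1.36 and a C7-C1 bond order of 1.36. On where the top sits along the path: the blind forecast that the transition state would be early does not hold: the saddle point is central.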